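How high is the barrier between this radical and its new ring? Hold that question for a moment, and look at the structures with me. Here is the step: `c1c(CNC(=O)c2cc([c:7]c(OC[CH:1]=[CH2:5])c2O)C#N)ccc(c1)F>>C(#N)c1cc(c(c2[c:7]1[CH2:5][CH:1]CO2)O)C(NCc1ccc(F)cc1)=O`. As drawn, the step is a closure of a six-membered ring by an aryl radical on an allyl group.

What do you see at the reacting atoms? C7 is the ring carbon with the open valence, and it carries no hydrogen. On one side of it stands the carbon bearing the cyano group, on the other the carbon bearing the oxygen. That oxygen holds the allyl chain: a methylene, then C1, then the terminal C5. Which bonds change? One bond forms, C5-C7. C5-C1 falls to a single bond. In the product the open valence sits on C1, inside the new ring, which also holds the oxygen and the methylene.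

So what should you ask of the transition state? How close are C5 and C7 there, and what has become of the double bond? Look at the reactant: its double bond comes with C5-C1 at 1.32 Å at the start of the path. Now the saddle point. The calculation yields C5-C7 at 2.35 Å at the transition state, beside a C5-C1 distance of 1.34 Å in the transition structure. The other side of the step carries a C5-C7 distance of 1.51 Å at the path's product end, with C5-C1 of length 1.48 Å at the product end.

Now to the question we opened with: how high is the climb? Here, the measure is gas-phase electronic energy, from the starting minimum. OrbMol v2 (a neural network potential) yielded both energies and geometries. This ring closure has a 5.1 kcal/mol barrier. And where does the step finish? It comes with a reaction energy of -41.4 kcal/mol from start to end of the path. The barrier belongs to one initial conformer. The potential imitates ωB97M-V with def2-TZVPD.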